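`C/[N:6]=[C:3](\C1OCCO1)[O:1][c:7]1ccccc1>>C[N:6]([C:3](C1OCCO1)=[O:1])[c:7]1ccccc1`

`CC/[C:3](=[N:6]\C)[O:1][c:7]1ccccc1>>CC[C:3]([N:6](C)[c:7]1ccccc1)=[O:1]`

The pair shown is made of two reactions of a single class: each time, from left to right as drawn, a Chapman rearrangement.

The single change between the two structures is the group on C3: the 1,3-dioxolan-2-yl member has there a five-membered ring with two ring oxygens, joined to C3 through the ring carbon between them, and the ethyl member has an ethyl group. The left-hand side of each reaction is an imidate, with a methyl group on N6 and a phenyl ring on O1, attached through its ring carbon C7. C3 stands between O1 and N6. The right-hand side is an amide, in which N6 bears the methyl group, the phenyl ring and C3. The new bond on the right-hand side is C7-N6, and C7-O1 is gone. In the same step O1-C3 rises to a double bond, and C3-N6 drops to a single bond. On both sides the changed group stands directly on C3, an atom whose bonds change. The atom through which the group is attached is next to C3 and two bonds from O1 and from N6. C7 lies two bonds from C3, through O1 on the left-hand side and through N6 on the right-hand side.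

The structures of reactants and products were optimised once, at B3LYP-D3(BJ)/def2-SVP, and their harmonic frequencies come from that level too; the reaction energies compared come from the single level B3LYP-D3(BJ)/def2-SVP, for the gas phase; for both members the reaction energy is taken between the reactant and the product, each at its lowest located minimum, right-hand side less left-hand side; lower means further towards the negative; at 1.0 kcal/mol or less apart, two reaction energies are too close to call; in the zero-point-corrected energy each molecule's electronic energy is raised by the zero-point energy of its harmonic vibrations.

The 1,3-dioxolan-2-yl member's reaction energy in electronic energy amounts to -23.7 kcal/mol, the ethyl member's to -22.1 kcal/mol, so that the 1,3-dioxolan-2-yl member lies 1.6 kcal/mol lower.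

In the zero-point-corrected energy, -22.8 kcal/mol is computed as the reaction energy of the 1,3-dioxolan-2-yl member, -21.7 kcal/mol as that of the ethyl member; the two differ by 1.1 kcal/mol, with the 1,3-dioxolan-2-yl member the lower.

The ethyl member's reaction energy less the 1,3-dioxolan-2-yl member's equals the energy of an exchange on paper, in which the ethyl member's reaction runs forwards and the 1,3-dioxolan-2-yl member's backwards.

The step from electronic energy to the zero-point-corrected energy changes the reaction energy of the 1,3-dioxolan-2-yl member by +0.9 kcal/mol and that of the ethyl member by +0.4 kcal/mol: the difference goes from +1.6 kcal/mol to +1.1 kcal/mol, a change of 0.5 kcal/mol.

In this class, where 178 pairs of 132 reactions are counted, signs aside, the median is 0.6 kcal/mol for a reaction energy's shift and 0.1 kcal/mol for a difference's change, and 0.2 kcal/mol bounds the change in eight pairs out of ten; of 67 pairs with a lower member in electronic energy, that member is still the lower in the zero-point-corrected energy in 63, the other one in none, and the call is too close in 4; this pair was itself counted for the class.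

If a further pair from the class is to be judged, estimate the difference in the zero-point-corrected energy by the one in electronic energy; eight times out of ten the two lie within 0.2 kcal/mol; the lower member stays the lower in 63 of 67 pairs that can be ranked; a difference changes by 0.1 kcal/mol in the median, a reaction energy on its own shifts by 0.6 kcal/mol: at least twice as much; the 0.2 kcal/mol reflects how the differences scatter, not how accurate the harmonic treatment is.

For this pair the rule is off by 0.5 kcal/mol, a miss outside the 0.2 kcal/mol that covers eight pairs in ten; the ranking is the same both times: the 1,3-dioxolan-2-yl member lies lower in electronic energy and in the zero-point-corrected energy.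

How often such an estimate holds was counted on some computed cases of the class; for further cases it may hold less often.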